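`CC(=O)/[CH:3]=[S+:8]/[O-:2].CS[CH:5]=[CH2:6]`

Start with what sits on the reacting atoms. In the sulfur partner, C3 carries a hydrogen and an acetyl group and is double-bonded to S8. S8 bears the formal positive charge and holds O2, which bears the formal negative charge. In the alkene, C5 carries a methylthio group and C6 is a plain methylene end. Drawn out, the step is `CC(=O)/[CH:3]=[S+:8]/[O-:2].CS[CH:5]=[CH2:6]>>CS[C@H:5]1[C@@H:3](C(C)=O)[S:8][O:2][CH2:6]1`.

The step drawn here, read from left to right, is a 1,3-dipolar cycloaddition of a sulfine (a thiocarbonyl oxide) to an alkene. This sulfine has two forms, and this step starts from the one with the larger group on carbon across from the oxygen; its barrier and reaction energy count from that form alone.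

Two bonds form: C3-C5 and O2-C6. C3-S8 drops to a single bond, and so does C5-C6. The product ring has five atoms, namely C3, S8, O2, C6 and C5, and the acetyl and methylthio groups end up on neighbouring ring carbons. The saddle point treated here is endo, with the acetyl carbonyl group s-trans to the reacting C3-S8 double bond.

A synthetic chemist reading this wants one figure for the climb, but one saddle point can carry several figures, and each has to be read with its label on. So what is the height of this barrier? How far does the figure move when the method changes and the structures stay put? What happens to it when a solvent model surrounds the molecules? And where does the step end up?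

The starting convention comes first: energies are given in electronic energy at ωB97M-V/def2-TZVP//B3LYP-D3(BJ)/def2-SVP in the gas phase and a barrier is counted from the separated molecules, unless something else is named. On that footing, the calculation gives a 19.8 kcal/mol barrier at ωB97M-V/def2-TZVP//B3LYP-D3(BJ)/def2-SVP in the gas phase, in electronic energy, above the separated molecules.

Now for the methods, side by side. Level after level on the same structures (the saddle point and the minima on both sides, from B3LYP-D3(BJ)/def2-SVP), the barrier in electronic energy above the separated molecules in the gas phase reads 6.7 kcal/mol at B3LYP-D3(BJ)/def2-SVP, 18.9 kcal/mol at B3LYP/6-31G(d), 7.8 kcal/mol at B3LYP-D3(BJ)/6-31G(d), 22.2 kcal/mol at ωB97X-D/def2-TZVP and 19.8 kcal/mol at ωB97M-V/def2-TZVP.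

The method that built the geometry serves as the yardstick for the comparisons that come next. Going from B3LYP-D3(BJ)/def2-SVP to B3LYP/6-31G(d)//B3LYP-D3(BJ)/def2-SVP, in electronic energy in the gas phase, raises the barrier, counted from the separated molecules, by 12.2 kcal/mol. With the same yardstick, going from B3LYP-D3(BJ)/def2-SVP to B3LYP-D3(BJ)/6-31G(d)//B3LYP-D3(BJ)/def2-SVP, in electronic energy in the gas phase, raises the barrier, counted from the separated molecules, by 1.1 kcal/mol. Against that yardstick once more, going from B3LYP-D3(BJ)/def2-SVP to ωB97X-D/def2-TZVP//B3LYP-D3(BJ)/def2-SVP, in electronic energy in the gas phase, raises the barrier, counted from the separated molecules, by 15.5 kcal/mol.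

Last come the surroundings, with two continuum models for each of two solvents. For the polar solvent of the pair, at B3LYP-D3(BJ)/def2-SVP, in electronic energy, a conductor-like polarizable continuum model of acetonitrile in place of the gas phase raises the barrier, counted from the separated molecules, by 2.3 kcal/mol, and at B3LYP-D3(BJ)/def2-SVP, in electronic energy, the SMD (solvation model based on density) continuum model of acetonitrile in place of the gas phase raises the barrier, counted from the separated molecules, by 1.8 kcal/mol. For the other solvent, at B3LYP-D3(BJ)/def2-SVP, in electronic energy, a conductor-like polarizable continuum model of toluene in place of the gas phase raises the barrier, counted from the separated molecules, by 1.2 kcal/mol, and at B3LYP-D3(BJ)/def2-SVP, in electronic energy, the SMD (solvation model based on density) continuum model of toluene in place of the gas phase raises the barrier, counted from the separated molecules, by 1.1 kcal/mol.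

That leaves the far end of the path, the closed ring. The step has a -33.4 kcal/mol reaction energy at B3LYP-D3(BJ)/def2-SVP in the gas phase, in electronic energy, between the minima at the two ends of the path. It shows a -28.9 kcal/mol reaction energy at ωB97M-V/def2-TZVP//B3LYP-D3(BJ)/def2-SVP in the gas phase, in electronic energy, between the minima at the two ends of the path.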